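Start from the drawing: `FC(F)[C:1]1=[CH:9][C@@H:7]2[CH:2]=[CH:10][C@H:6]1[CH2:3][CH2:5]2>>FC(F)[c:1]1[cH:9][cH:7][cH:2][cH:10][cH:6]1.[CH2:3]=[CH2:5]`. The one substituent on the carbon frame is a difluoromethyl group on C1, and the carbon of that group carries two fluorines and one hydrogen. C1 is directly bonded to the bridgehead C6, while the other bridgehead, C7, is reached from C1 through C9. Each bridgehead bears one hydrogen. As drawn, from left to right, this step is a retro-Diels-Alder loss of an alkene from a bicyclooctadiene to an arene.

The reactant `FC(F)[C:1]1=[CH:9][C@@H:7]2[CH:2]=[CH:10][C@H:6]1[CH2:3][CH2:5]2` has C6 and C7 linked by three two-carbon bridges: C1 and C9, joined by a double bond; C10 and C2, joined by a double bond; and C3 and C5, two methylene carbons joined by a single bond. Any two bridges make a six-membered ring with the bridgeheads. The difluoromethyl group stands on one alkene bridge, and the other alkene bridge carries hydrogen on both carbons. Two bonds break, C7-C5 and C6-C3, the two links between the saturated bridge and the bridgeheads. No new bond forms between atoms that were apart in the reactant. C3-C5 rises to a double bond, and the two methylene carbons leave as `C=C`, each with its two hydrogens. C1, C9, C7, C2, C10 and C6 make up the new benzene ring of `FC(F)[c:1]1[cH:9][cH:7][cH:2][cH:10][cH:6]1`: C7-C9, C7-C2, C1-C6 and C6-C10 gain double-bond character, and C9-C1 and C10-C2, drawn as double bonds in the reactant, become ring bonds of the arene. C1 bears the difluoromethyl group, and each of the five other ring carbons bears one hydrogen.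

In this class one molecule passes through the saddle point; level, geometries and harmonic frequencies: B3LYP-D3(BJ)/def2-SVP, gas phase; both barriers count from the reactant at its lowest located minimum. The energy that vibrations keep at absolute zero, the zero-point energy, differs between starting point and saddle point: that difference is added. The barrier goes from 29.3 kcal/mol in electronic energy to 26.6 kcal/mol with zero-point energy: by -2.7 kcal/mol. Four in five of 113 counted reactions of the class show a correction from -3.0 kcal/mol to -2.5 kcal/mol, median -2.7 kcal/mol. Among these reactions a correction of -2.7 kcal/mol brought the electronic barrier to the one with zero-point energy, within a margin of 0.3 kcal/mol, in at least four cases in five. For this reaction the median correction gives 26.6 kcal/mol, the computed barrier 26.6 kcal/mol: a gap of 0.0 kcal/mol, inside the margin.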